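How high is the barrier when this diazo compound meets this alkene, and what margin do I keep for a further reaction of the same kind?

Let us begin with the groups that sit on and next to the reacting atoms in `CC(=O)[CH:2]=[N+:5]=[N-:1].COC[C:4](C)=[CH2:8]>>COC[C@:4]1(C)[N:1]=[N:5][C@@H:2](C(C)=O)[CH2:8]1`. As drawn, from left to right, this step is a 1,3-dipolar cycloaddition of a diazo compound to an alkene.

In the diazo compound the reacting atoms form a chain that runs from C2 through N5 to N1. C2 bears one hydrogen and an acetyl group, which places a carbonyl carbon right next to it. N5 is the middle atom and carries the formal positive charge. N1 stands at the end of the chain, carries the formal negative charge and bears no further group.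

In the alkene the double bond joins C8 and C4. C8 is a methylene end with two hydrogens. C4 is the substituted end: it bears a methyl group and a methoxymethyl group, whose ether oxygen is separated from C4 by one carbon.

Now the bonds. C2 of the diazo compound joins the methylene end of the alkene: the C2-C8 bond forms. The other end of the chain joins the substituted alkene carbon: the N1-C4 bond forms. The C2-N5 bond drops to a single bond, and the C8-C4 bond drops to a single bond. N5-N1 is drawn as a double bond on both sides of the arrow. At the saddle point the five reacting atoms stand in a ring, and the acetyl carbonyl group there is s-trans to the C2-N5 bond.

New in the product is a ring of five atoms that holds a nitrogen-nitrogen double bond and carries no formal charges; C4 and C2 are drawn as stereocentres, C4 with its methyl and methoxymethyl groups and C2 with its acetyl group and hydrogen.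

Counted from the separated molecules; in this class two molecules meet at the saddle point; all at B3LYP-D3(BJ)/def2-SVP in the gas phase, the geometries and harmonic frequencies too. The energy that vibrations keep at absolute zero, the zero-point energy, differs between starting point and saddle point: that difference is added. This reaction's barrier: 15.4 kcal/mol in electronic energy, 16.6 kcal/mol with zero-point energy; the correction is +1.2 kcal/mol. 641 reactions of the class are counted: their median correction is +1.6 kcal/mol, and four of five run from +1.2 kcal/mol to +2.0 kcal/mol. A margin of 0.4 kcal/mol around the electronic barrier plus 1.6 kcal/mol took in at least four in five of these reactions: keep it for a further reaction. For this reaction the sum is 17.0 kcal/mol, the computed barrier 16.6 kcal/mol: a gap of 0.4 kcal/mol, inside the margin.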